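The starting material `C[CH:3]1C([C:5](N)=[O:4])[CH:6]1[NH2:7]` is a cyclopropane that carries three things: a methyl group on C3, a primary amide whose carbon is C5 and whose oxygen is O4, and an amino group N7 on the ring carbon C6. The product `[H]/[N:7]=[CH:6]/C1[C:5](N)([OH:4])[CH:3]1C` is again a cyclopropane, but a different one. Reading the two drawings side by side, the ring bond C6-C3 breaks and a new bond C3-C5 forms, so the former amide carbon moves into the three-membered ring while C6 leaves it. The hydrogen H7 changes hands in the same step: N7-H7 breaks and O4-H7 forms. What remains outside the ring is C6 with a double bond to N7, an imine, and C5 now bears both an amino group and a hydroxyl group, with C5-O4 dropped to a single bond. The six reacting atoms close a ring at the transition state.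

How high is the barrier for such a reshuffle, and what can be said of it when only relatives are at hand? For that a set of related reactions is needed.

The class is defined by the bonds that form, break and change their bond order (C3-C5 and O4-H7 form, C6-C3 and N7-H7 break, and C6-N7 and C5-O4 change their bond order), by one reactant molecule and by the RGD1 data set, computed anew at B3LYP-D3(BJ)/def2-SVP; nothing else is shared by rule. The numbers of the class are counted over 47 of the reactions of this class from the RGD1 data set that we have computed anew, each with a path of our own that joins its two ends.

One convention goes in front of the energies: unless something else is named, an energy here is an electronic energy at ωB97M-V/def2-TZVP on geometries from B3LYP-D3(BJ)/def2-SVP in the gas phase, and a barrier is counted from the minimum at the reactant end of the path. Over that set the count yields a median barrier of the class of 69.4 kcal/mol in electronic energy above the minimum at the reactant end of the path. That median is the anchor. What does it say for the cyclopropane in question once its own entry is removed? Here the class card's estimate of 69.5 kcal/mol for the barrier in electronic energy above the minimum at the reactant end of the path at ωB97M-V/def2-TZVP//B3LYP-D3(BJ)/def2-SVP in the gas phase, made without this reaction, came out 7.4 kcal/mol too high. How good is this way of estimating across the set? The test, run on the set itself, leaves a mean absolute error of 12.1 kcal/mol for the card's own estimate of the barrier in electronic energy (the median of the other members), each member left out in turn.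

Now to the amide itself. Its own path has a barrier of 62.1 kcal/mol in electronic energy above the minimum at the reactant end of the path at ωB97M-V/def2-TZVP//B3LYP-D3(BJ)/def2-SVP in the gas phase. From one end of the path to the other, the calculation finds a reaction energy of 20.9 kcal/mol in electronic energy between the minima at the two ends of the path at ωB97M-V/def2-TZVP//B3LYP-D3(BJ)/def2-SVP in the gas phase.

The lengths remain. Where do the four bonds stand in the related saddle points? The carbon-carbon bond that opens spans a range between a 10th-percentile C6-C3 length of 2.14 Å at the transition states of the class and a 90th-percentile C6-C3 length of 2.52 Å, and the carbon-carbon bond that closes has a median C3-C5 length of 1.97 Å. For the hydrogen, the spread is marked by a 10th-percentile N7-H7 length of 1.05 Å and a 90th-percentile O4-H7 length of 1.73 Å.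

How do the estimates for the two carbon-carbon bonds come out? For the closing bond, the class card's estimate of 1.97 Å for C3-C5 at the transition state, made without this reaction, came out 0.33 Å too short. For the opening one, the class card's estimate of 2.39 Å for C6-C3 at the transition state, made without this reaction, came out 0.06 Å too long. And where is H7? On the nitrogen side, the class card's estimate of 1.08 Å for N7-H7 at the transition state, made without this reaction, came out 0.45 Å too short, and on the oxygen side, the class card's estimate of 1.57 Å for O4-H7 at the transition state, made without this reaction, came out 0.51 Å too long. The optimised saddle point itself has C3-C5 at 2.30 Å and O4-H7 at 1.06 Å and C6-C3 at 2.33 Å and N7-H7 at 1.53 Å at the transition state.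

How far has each bond come by then? On the measure, the bond orders are of Wiberg's kind, in the IAO basis, at B3LYP-D3(BJ)/def2-SVP. By that measure O4-H7, C6-C3 and N7-H7 are about equally far along at the transition state, while C6-C3 is further along than C3-C5 at the transition state. As for its place on the path, the saddle point is late.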